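The bonds at stake are read from `FC(F)(F)[C:6]#[N+:5][O-:8].FC(F)(F)Oc1ccc([C:3]#[N:9])cc1>>FC(F)(F)Oc1ccc(-[c:3]2[o:8][n:5][c:6](C(F)(F)F)[n:9]2)cc1`: C6-N9 and O8-C3 are the two to be made.

As drawn, from left to right, this step is a 1,3-dipolar cycloaddition of a nitrile oxide to a cyano group.

No bond has to be broken outright: C6-N5 and N9-C3 stand as triple bonds on the left, and in a Kekulé drawing of the product each is a double bond. The left side holds two separate molecules. One is the nitrile oxide `[O-:8][N+:5]#[C:6]C(F)(F)F`, a three-atom unit of C6, N5 and O8 in which N5 carries a formal positive charge and O8 a formal negative charge; a trifluoromethyl group sits on C6. The other is `[N:9]#[C:3]c1ccc(OC(F)(F)F)cc1`, whose cyano group has C3 as its carbon and N9 as its terminal nitrogen; C3 is attached to a benzene ring, and a trifluoromethoxy group stands para to it on that ring. C6 and O8 are the two ends of the three-atom unit, while C3 and N9 are the two ends of the cyano group. Each end of one partner meets an end of the other: the carbon C6 bonds to the nitrogen N9, and the oxygen O8 bonds to the carbon C3. The right side is one uncharged molecule, `FC(F)(F)Oc1ccc(-[c:3]2[n:9][c:6](C(F)(F)F)[n:5][o:8]2)cc1`, built on a five-membered oxadiazole ring. Its ring atoms run C3, O8, N5, C6, N9, which places N9 between the two carbons that bear the substituents.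

The geometries, the harmonic frequencies and the energies all come from one level, B3LYP-D3(BJ)/def2-SVP in the gas phase; for both reaction energies the reactant side's energy is taken off the product side's: a difference between the separate, relaxed molecules of the two sides; in this class two molecules become one. The electronic reaction energy of this step, -60.8 kcal/mol, becomes -57.0 kcal/mol with zero-point energy: the correction amounts to +3.8 kcal/mol. The correction is a change in zero-point energy, the energy that every vibration keeps even at absolute zero: one molecule made from two has more vibrations than the two had together. Class aside, over 22,029 computed steps in which two molecules become one, none larger than 28 non-hydrogen atoms, the correction has a median of +4.5 kcal/mol, and four in five lie between +3.4 kcal/mol and +5.6 kcal/mol; a step of an unknown class can go by this: add 4.5 kcal/mol to its electronic reaction energy, give or take 1.1 kcal/mol. That margin comes from the classes counted, most of them cycloadditions, and holds less often outside them. Within the class, over 66 counted steps, the correction has its median at +4.1 kcal/mol; +3.7 kcal/mol to +5.3 kcal/mol holds four of five; the step told here stands inside that range. The reaction energy with zero-point energy of a further step of this class is estimated by its electronic reaction energy plus 4.1 kcal/mol, the margin being 1.2 kcal/mol (how far that range reaches from its median); it is the correction's spread that the margin measures: how accurate the reaction energy is at this level is another matter. Worked on this step, the rule by the count of molecules gives -56.3 kcal/mol; computed: -57.0 kcal/mol; 0.7 kcal/mol apart, inside the count's margin of 1.1 kcal/mol. With the class known, -60.8 kcal/mol plus 4.1 kcal/mol comes to -56.7 kcal/mol, which leaves 0.3 kcal/mol to the computed -57.0 kcal/mol, inside the class's margin of 1.2 kcal/mol; here the class's rule comes nearer.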